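What can be checked from the drawing alone? Start from `CO[C@H:9]1[C:6](=O)[CH:5]=[C:2]1CC(C)C>>CO/[CH:9]=[C:2](\CC(C)C)[CH:5]=[C:6]=O`. C9 carries the methoxy group and one hydrogen, and it is joined to C2 and to the carbonyl carbon C6. C2 carries the isobutyl group. C5, its neighbour, carries one hydrogen, and C2 and C5 share the double bond of the ring. The ring as drawn has four atoms, all of them carbon.

Now compare the two sides, bond by bond. C6-C9 breaks, so the ring opens. C6-C5 rises to a double bond, and C2-C9 rises to a double bond, while C5-C2 drops to a single bond. The methoxy group stays on C9, the isobutyl group stays on C2, and the oxygen stays on C6. The step drawn here, read from left to right, is an electrocyclic ring opening of a cyclobutenone to a vinylketene.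

The drawing says what changes and gives no energy for the change. The saddle point and the minima on both sides were optimised at B3LYP-D3(BJ)/def2-SVP. The levels M06-2X/6-31G(d) and ωB97X-D/6-311+G(d,p) are single points on those geometries. A sceptic has two questions about the barrier. How far does the number differ from one level to the next? And what is its value at each level? Barriers are counted from the reactant at its lowest located minimum; unless something else is named they are given in electronic energy, in the gas phase, at B3LYP-D3(BJ)/def2-SVP.

Take the differences to begin with. In electronic energy in the gas phase, the change from B3LYP-D3(BJ)/def2-SVP to M06-2X/6-31G(d)//B3LYP-D3(BJ)/def2-SVP raises the barrier, counted from the reactant at its lowest located minimum, by 4.1 kcal/mol. For the remaining level, in electronic energy in the gas phase, the change from B3LYP-D3(BJ)/def2-SVP to ωB97X-D/6-311+G(d,p)//B3LYP-D3(BJ)/def2-SVP raises the barrier, counted from the reactant at its lowest located minimum, by 3.6 kcal/mol.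

Differences leave the values themselves open, and those are needed too. What are they? Keeping the structures of the saddle point and of the minima on both sides as B3LYP-D3(BJ)/def2-SVP gave them, the barrier in electronic energy above the reactant at its lowest located minimum in the gas phase is 22.2 kcal/mol at B3LYP-D3(BJ)/def2-SVP, 26.3 kcal/mol at M06-2X/6-31G(d) and 25.8 kcal/mol at ωB97X-D/6-311+G(d,p).

One quantity is still missing, since a barrier says nothing about where the step ends. Where does the open chain stand relative to the ring? For the step from `CO[C@H]1C(=O)C=C1CC(C)C` to `CO/C=C(/C=C=O)CC(C)C`, the calculation finds a reaction energy in electronic energy between the separate, relaxed molecules of the two sides at B3LYP-D3(BJ)/def2-SVP in the gas phase that comes to -3.0 kcal/mol. Next stands a reaction energy in electronic energy between the separate, relaxed molecules of the two sides at M06-2X/6-31G(d)//B3LYP-D3(BJ)/def2-SVP in the gas phase that comes to 0.2 kcal/mol. The remaining level brings a reaction energy in electronic energy between the separate, relaxed molecules of the two sides at ωB97X-D/6-311+G(d,p)//B3LYP-D3(BJ)/def2-SVP in the gas phase that comes to 0.8 kcal/mol.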